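`C[C:9](=[CH2:5])[NH:1][CH2:3][CH2:4]O`

Start with the groups on the reacting atoms, as you can read them off the drawing: C9 carries a methyl group, C4 a hydroxyl group and N1 a hydrogen, in `C[C:9](=[CH2:5])[NH:1][CH2:3][CH2:4]O>>C/[C:9]([CH2:5][CH2:4]O)=[NH+:1]/[CH2-:3]`. The class of this step gathers steps that start from one molecule, drawn from a public data set and recomputed at one level, in each of which, as here, a carbon-carbon bond forms, a carbon-carbon bond breaks, a carbon-nitrogen single bond becomes a double bond and a carbon-carbon double bond becomes a single bond. The sorting looks at the changing bonds and at which of them share an atom, at nothing beyond in the molecule; the members hold up to 9 non-hydrogen atoms.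

What is the reactant, then? It is a single open-chain molecule. C5 is a methylene end, double-bonded to C9, and C9 is also joined to N1. From N1 a two-carbon chain runs through the methylene carbon C3 to the methylene carbon C4, and the hydroxyl group on C4 ends it. So the nitrogen stands between the carbon-carbon double bond and the hydroxyl-bearing chain.

Which bonds change? Look at C4, where the carbon partner changes: C4-C5 forms and C4-C3 breaks. Now look at C5: C9-C5 drops to a single bond.

What is new in the product? C9 now bears a two-carbon arm, running through C5 to C4 and ending in the hydroxyl group. N1 bears a formal positive charge and a double bond to C9. C3 is a methylene end with a formal negative charge, and its one bond to a heavy atom goes to N1.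

In this class one molecule passes through the saddle point; its barriers here are measured from the minimum at the reactant end of the path, at B3LYP-D3(BJ)/def2-SVP, gas phase, on that level's own geometries and harmonic frequencies. To the electronic barrier is added the change in zero-point energy, the energy that a molecule's vibrations keep even at absolute zero. This step has an electronic barrier of 74.1 kcal/mol; with zero-point energy it stands at 71.3 kcal/mol: a correction of -2.8 kcal/mol. 36 of this class's steps give a median correction of -2.8 kcal/mol; their middle four fifths span -3.6 kcal/mol to -1.4 kcal/mol; the step told here lies inside that range. Taking 2.8 kcal/mol off the electronic barrier of each of these steps gave the one with zero-point energy to within 1.4 kcal/mol in at least four cases in five: the margin to keep. For this step the median correction gives 71.3 kcal/mol, the computed barrier 71.3 kcal/mol: a gap of 0.0 kcal/mol, inside the margin.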